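`CS[C:3]1=[C:5](C)[C@H:9]2[O:11][C:7](=O)[C@:1]1(C(F)(F)F)[CH:6]=[CH:10]2>>O=[C:7]=[O:11].CS[c:3]1[c:1](C(F)(F)F)[cH:6][cH:10][cH:9][c:5]1C`

`CS[C:3]1=[C:5](C)[C@H:9]2[O:11][C:7](=O)[C@:1]1(Cl)[CH:6]=[CH:10]2>>O=[C:7]=[O:11].CS[c:3]1[c:1](Cl)[cH:6][cH:10][cH:9][c:5]1C`

The two reactions shown share their class: either one, taken from left to right as drawn, is a retro-Diels-Alder loss of carbon dioxide from the bicyclic adduct of a 2-pyrone and an alkyne.

The two structures differ at one position: C1 bears a trifluoromethyl group in the trifluoromethyl member and a chlorine atom in the chloro member. Each left-hand side is a single molecule, a bicyclic adduct with C1 and C9 as its bridgeheads, joined by three bridges: C3 and C5, C6 and C10, and C7 and O11. Each right-hand side holds two molecules, carbon dioxide and a substituted benzene. In both reactions two bonds break, C1-C7 and C9-O11, and no pair of atoms that is unbonded on the left-hand side is bonded on the right-hand side. C7 and O11 belong to the carbon dioxide, in which O11-C7 rises to a double bond. The atoms C1, C3, C5, C9, C10 and C6 make up the ring of the benzene. There, the single bonds C1-C3, C1-C6, C10-C9 and C9-C5 and the double bonds C3-C5 and C6-C10 of the left-hand side become the ring bonds. The changed group stands on C1 on both sides. On the left-hand side C1 is one end of the breaking bond C1-C7, and C9, which carries the other breaking bond, is the opposite bridgehead. On the right-hand side C1 is a ring atom between C3 and C6.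

The four reaction energies are electronic energies, computed at B3LYP-D3(BJ)/def2-SVP; two reaction energies within 1.0 kcal/mol of each other are too close to call; otherwise the more negative one is named as the lower; one definition serves both members: right-hand side less left-hand side, taken between the separate, relaxed molecules of the two sides; the four numbers rest on the structures optimised in the gas phase. The reaction energies in the gas phase are -45.4 kcal/mol (the trifluoromethyl member) and -47.8 kcal/mol (the chloro member); the chloro member's reaction energy is the lower of the two, by 2.4 kcal/mol. The trifluoromethyl member's reaction energy in a conductor-like polarizable continuum model of toluene amounts to -43.9 kcal/mol, the chloro member's to -46.0 kcal/mol; the two differ by 2.1 kcal/mol, with the chloro member the lower. Subtracting the trifluoromethyl member's reaction energy from the chloro member's gives the energy of a formal exchange: the chloro member's reaction forwards, the trifluoromethyl member's backwards. On going from the gas phase to the conductor-like model of toluene the reaction energy of the trifluoromethyl member shifts by +1.5 kcal/mol, the one of the chloro member by +1.8 kcal/mol; with its sign, the difference is -2.4 kcal/mol before and -2.1 kcal/mol after the change, 0.3 kcal/mol apart. For 326 pairs from 245 reactions of the class, a reaction energy shifts by 1.6 kcal/mol in the median, a difference by 0.1 kcal/mol (sizes only); eight in ten differences change by 0.3 kcal/mol at most; ranking is possible in the gas phase for 247 pairs: in the conductor-like model of toluene the ranking comes out the same in 239, opposite in none, too close to call in 8; that count includes this pair. Looking ahead to the next pair of this class, no correction is applied: the difference in the gas phase is taken over in the conductor-like model of toluene, and eight times out of ten that misses by 0.3 kcal/mol or less; in 239 of the 247 ranked pairs the lower member stays the same; one reaction energy alone shifts by 1.6 kcal/mol in the median, at least double the 0.1 kcal/mol of a difference; agreement between the two settings is counted; the accuracy of the continuum model is a separate matter. Held against that rule, this pair's difference changes by 0.3 kcal/mol, within the rule's 0.3 kcal/mol; the chloro member stays the lower member, in the gas phase and in the conductor-like model of toluene.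

How often such an estimate holds was counted on some computed cases of the class; for further cases it may hold less often.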